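What barrier does the step `O=[C:5]=[NH:3].CN[CH:2]([NH2:4])[CH3:1]>>O=[C:5]([NH2:3])[CH3:1].[H]/[N:4]=[CH:2]/NC` have, and where does it stand among the steps of its class? C2 carries a methyl group, C1, an amino group, N4, a methylamino group and one hydrogen; this carbon belongs to the diamine `CN[CH:2]([CH3:1])[NH2:4]`. N4 bears two hydrogens, and one of them is H4. C5 is the central carbon of isocyanic acid, `[NH:3]=[C:5]=O`: it is doubly bonded to oxygen and to N3, and N3 bears one hydrogen. The methylamino nitrogen on C2 carries a methyl group and one hydrogen, and its bonds stay as drawn. No atom in the drawn structures has a formal charge. The steps of its class are taken from two public data sets and computed anew: those in which the same pattern of bonds between the same elements forms, breaks and changes in order.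

The methyl group C1 passes from C2 to C5, keeping its three hydrogens, and H4 passes from N4 to N3. C2-C1 breaks, and N4-H4 breaks in the same step. C1-C5 forms, and N3-H4 forms in the same step. C2-N4 rises to a double bond. C5-N3 drops to a single bond. At the saddle point the reacting atoms form a ring of six atoms, in the sequence C1, C2, N4, H4, N3, C5. One product is acetamide, `[CH3:1][C:5]([NH2:3])=O`, in which C5 now bears the methyl group, and N3 now bears two hydrogens. The other is a formamidine, `[H]/[N:4]=[CH:2]/NC`, in which N4 now bears one hydrogen, and C2 keeps its methylamino group and its hydrogen.

Gas phase, electronic energies, barriers from the separated molecules; the geometries come from B3LYP-D3(BJ)/def2-SVP. 60.0 kcal/mol at M06-2X/def2-TZVP, 60.5 kcal/mol at ωB97M-V/def2-TZVP: this step's barrier moves by +0.5 kcal/mol between the two. The class's own record, 88 steps computed alike: a median move of +1.9 kcal/mol, eight of ten from +0.4 kcal/mol to +2.6 kcal/mol: this step lies inside that span. Add the class's median to a barrier at M06-2X/def2-TZVP: in eight of ten or more of these steps the sum lay within 1.5 kcal/mol of the barrier at ωB97M-V/def2-TZVP; on a next step of the class allow for as much. On this step itself 60.0 kcal/mol with the median added gives 61.9 kcal/mol, 1.4 kcal/mol from the 60.5 kcal/mol at ωB97M-V/def2-TZVP: within that allowance; without the median added the miss is 0.5 kcal/mol; this step is itself among the 88 steps counted.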